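The one bond to be made in `[CH2:10]=[CH:6][O-:3].C[C:2](=[CH2:1])[C:7](C)=[O:8]>>C/[C:2]([CH2:1][CH2:10][CH:6]=[O:3])=[C:7](/C)[O-:8]` is C10-C1, and the drawing breaks none. As drawn, from left to right, this step is a Michael addition of an enolate or phenolate through carbon.

The left partner, `[CH2:10]=[CH:6][O-:3]`, has three heavy atoms in a row: the methylene end C10, double-bonded to C6, and O3 on C6 with the formal negative charge. The right partner, `[CH2:1]=[C:2](C)[C:7](C)=[O:8]`, has the methylene end C1, double-bonded to C2. C2 carries a methyl group and is joined to C7, which carries a second methyl group and a double bond to O8.

The drawing shifts the neighbouring bonds as well. On the side of O3, C10-C6 drops to a single bond and C6-O3 rises to a double bond. On the side of O8, C1-C2 drops to a single bond, C2-C7 rises to a double bond and C7-O8 drops to a single bond. The formal negative charge stands on O3 to the left of the arrow and on O8 to the right of it. C1 and C10 end up as two neighbouring methylene groups in a chain that runs from C2 to C6. The methyl groups on C2 and C7 take part in none of these changes.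

The drawing leaves open the height of the climb and the place of the transition state. For the numbers, what follows is electronic energy at B3LYP-D3(BJ)/ma-def2-SVP (with p functions on hydrogen) in a conductor-like polarizable continuum model of dimethyl sulfoxide wherever nothing else is named, with each barrier counted from the complex of the two partners; the geometries were optimised in that medium too. By bond order is meant the Wiberg bond order in the IAO basis.

Start with C10-C1, the bond between the two methylene ends. At 23% of the stretch of the path in which the bonds change the electronic energy at B3LYP-D3(BJ)/ma-def2-SVP (with p functions on hydrogen) in a conductor-like polarizable continuum model of dimethyl sulfoxide is 3.2 kcal/mol above the complex of the two partners, with C10-C1 at 2.70 Å (bond order 0.10).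

Where does the transition state lie? The transition state comes at 59% of the stretch of the path in which the bonds change.

And how far has the bond change come there? Judged by how far the bond change has come at the transition state, 38% (under 40% early, over 60% late), the transition state is early; the per cent of the stretch says where it lies on the way, which is another measure.

How high is the climb to it? The climb comes out as a 5.9 kcal/mol barrier in electronic energy above the complex of the two partners at B3LYP-D3(BJ)/ma-def2-SVP (with p functions on hydrogen) in a conductor-like polarizable continuum model of dimethyl sulfoxide. Beside it stands a 12.9 kcal/mol barrier in electronic energy above the complex of the two partners at ωB97M-V/def2-TZVP//B3LYP-D3(BJ)/ma-def2-SVP (with p functions on hydrogen) in a conductor-like polarizable continuum model of dimethyl sulfoxide.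

At which point of the stretch does the new bond pass the middle of its change? C10-C1 reaches half of its change at 67% of the stretch of the path in which the bonds change.

How far apart do C10 and C1 stand past the transition state? At 76% of the stretch of the path in which the bonds change the electronic energy at B3LYP-D3(BJ)/ma-def2-SVP (with p functions on hydrogen) in a conductor-like polarizable continuum model of dimethyl sulfoxide is 3.9 kcal/mol above the complex of the two partners, with C10-C1 at 1.98 Å (bond order 0.62).

At 76% of that stretch the path is not yet at its end: the energy there lies 12.9 kcal/mol above the minimum at the product end of the path. The calculation arrives at a -9.0 kcal/mol reaction energy in electronic energy between the minima at the two ends of the path at B3LYP-D3(BJ)/ma-def2-SVP (with p functions on hydrogen) in a conductor-like polarizable continuum model of dimethyl sulfoxide.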